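In `CC1(C)[CH:9]=[CH:7][CH:6]=[CH:4]1.C[C:8](C)=[S:2]>>CC1(C)[C@@H:9]2[CH:7]=[CH:6][C@H:4]1[S:2][C:8]2(C)C`, C9 and C4, the ends of the diene, each carry one hydrogen and are both bonded to the same ring carbon, which bears two methyl groups. In the other partner, C8 carries two methyl groups and is doubly bonded to S2. The step drawn here, read from left to right, is a hetero-Diels-Alder reaction of a diene with a thiocarbonyl compound. The diene `CC1(C)[CH:9]=[CH:7][CH:6]=[CH:4]1` is a ring of five carbons whose double bonds, C9-C7 and C6-C4, are joined through C7-C6. The thiocarbonyl partner `C[C:8](C)=[S:2]` is thioacetone. Two bonds are drawn as new: C9-C8 forms, and C4-S2 forms. Within the former diene, C9-C7 drops to a single bond, C6-C4 drops to a single bond, and C7-C6 rises to a double bond. In the thiocarbonyl unit, C8-S2 drops to a single bond. The product `C[C:8]1(C)[S:2][C@@H:4]2[CH:6]=[CH:7][C@H:9]1C2(C)C` holds a new six-membered ring of C9, C7, C6, C4, S2 and C8, bridged across C9 and C4 by the carbon with the two methyl groups. C9 now bears C8, C4 bears S2, and C8 is a saturated carbon with four single bonds. Both barriers are electronic energies in the gas phase, counted from the separated molecules, on geometries from B3LYP-D3(BJ)/def2-SVP. At M06-2X/def2-TZVP this step's barrier is 15.1 kcal/mol, at ωB97M-V/def2-TZVP 15.5 kcal/mol: a move by +0.4 kcal/mol. In its class the 148 steps computed alike have a median move of +0.6 kcal/mol; between -0.5 kcal/mol and +1.2 kcal/mol fall eight of ten moves: this step lies inside that span. Here the allowance outweighs the class's median move, +0.6 kcal/mol; the barrier at ωB97M-V/def2-TZVP of a next step computed alike is estimated by its barrier at M06-2X/def2-TZVP with the class's median added, give or take 1.1 kcal/mol: among the steps counted the allowance covered eight of ten or more. This step itself: 15.1 kcal/mol at M06-2X/def2-TZVP against 15.5 kcal/mol at ωB97M-V/def2-TZVP, 0.4 kcal/mol apart; with the median added 15.7 kcal/mol, 0.2 kcal/mol apart: within the allowance. This step does not belong to the 148 steps counted.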